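`COC[c:10]1[n:2][n:1][cH:6][n:7][n:11]1.[CH:8]#[CH:5]`

Start with what sits on the ring carbons that have to react. The six-membered ring holds four nitrogens and two carbons. C10 carries a methoxymethyl group and C6 carries a hydrogen. C10 sits between N2 and N11, and C6 sits between N1 and N7. The partner is plain acetylene, with one hydrogen on each of C8 and C5. The step is drawn as `COC[c:10]1[n:2][n:1][cH:6][n:7][n:11]1.[CH:8]#[CH:5]>>COC[C@:10]12[N:2]=[N:1][C@H:6]([N:7]=[N:11]1)[CH:5]=[CH:8]2`.

As drawn, from left to right, this step is a Diels-Alder reaction of an azine with an alkyne.

C10-C8 and C6-C5 are the two new bonds, so both ring carbons end up tied to the acetylene carbons. As drawn, N2-N1 and N11-N7 each rise to a double bond, and C10-N2, C10-N11, N1-C6 and N7-C6 each drop to a single bond. C8-C5 goes from a triple bond to a double bond.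

The forecaster reasoned that unactivated acetylene would be a weak and reluctant partner. That reluctance should push the barrier up. The forecaster judged that C6 would be the slightly more electrophilic of the two ring carbons. C6-C5 should therefore change before C10-C8. The forecaster pictured a balanced, central transition state for such poorly matched partners. It reasoned that a single event with no intermediate would carry the whole change, so the path should run in one stage.

Now for the path. What follows is electronic energy at B3LYP-D3(BJ)/def2-SVP in the gas phase, with each barrier counted from the complex of the two partners, wherever nothing else is named. Charges are IAO charges and bond orders are Wiberg bond orders in the IAO basis.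

In the gaps between C10 and C8 and between C6 and C5, the calculation finds that 3% of the way along the stretch of the path in which the bonds change, the electronic energy at B3LYP-D3(BJ)/def2-SVP in the gas phase lies 7.1 kcal/mol above the complex of the two partners; C10-C8 measures 2.59 Å (bond order 0.06), C6-C5 measures 2.60 Å (0.06).

Where does the transition state lie? The transition state comes at 42% of the stretch of the path in which the bonds change.

How high does the energy stand there? The calculation puts the climb at a barrier of 19.3 kcal/mol at ωB97M-V/def2-TZVP//B3LYP-D3(BJ)/def2-SVP in the gas phase, in electronic energy, above the complex of the two partners. On the path itself the climb comes out as a barrier of 16.8 kcal/mol at B3LYP-D3(BJ)/def2-SVP in the gas phase, in electronic energy, above the complex of the two partners. The blind forecast of 22.0 kcal/mol for the barrier in electronic energy above the complex of the two partners at B3LYP-D3(BJ)/def2-SVP in the gas phase came out 5.2 kcal/mol too high. The blind forecast that the transition state would be central does not hold: judged by how far the bond changes have come at the transition state, 31% on average (under 40% early, over 60% late), the transition state is early; the per cent of the stretch says where it lies on the way, which is another measure.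

Do C10-C8 and C6-C5 change together or one after the other? C6-C5 and C10-C8 are about equally far along at the transition state. C6-C5 reaches half of its change at 55% of the stretch of the path in which the bonds change, and C10-C8 reaches half of its change at 57% of that stretch. On the sequence, the blind forecast that C6-C5 would change before C10-C8 along the path stays open: the calculation does not settle it. For the shape of the path, the forecast that the path would run in one stage holds: the path runs in one stage.

Beyond the transition state, the bonds to watch are again C10-C8 and C6-C5: 97% of the way along the stretch of the path in which the bonds change, the electronic energy at B3LYP-D3(BJ)/def2-SVP in the gas phase lies 32.6 kcal/mol below the complex of the two partners; C10-C8 measures 1.60 Å (bond order 0.95), C6-C5 measures 1.56 Å (0.98).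

The point at 97% of that stretch is not the path's end: its energy stands 5.1 kcal/mol above the minimum at the product end of the path. The step has a -37.7 kcal/mol reaction energy at B3LYP-D3(BJ)/def2-SVP in the gas phase, in electronic energy, between the minima at the two ends of the path.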